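Let us start with what the forecaster could see: the structures, the list of bonds that change, the level and the medium, and no number from the calculation. We write the step out as drawn: `[H]/[N:1]=[C:4](N)\[N:8]=[C:2](\N)[CH2:6]C>>C[CH2:6][NH:1]/[C:4](N)=[N:8]\[C-:2]=[NH2+]`.

Let us read it slowly. In the reactant the ethyl group is bonded to C2 through its methylene carbon C6. A chain runs from C2 through N8 and C4 to the terminal nitrogen N1. In the product C6 is bonded to N1. So C6-C2 breaks and C6-N1 forms. C2-N8 drops to a single bond, C4-N1 drops to a single bond, and C4-N8 rises to a double bond, as does the bond from C2 to its amino nitrogen. The reacting atoms C6, C2, N8, C4 and N1 form a ring of five atoms at the transition state. The product as we draw it carries a formal negative charge on C2 and a formal positive charge on the nitrogen next to it.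

The forecaster reasoned that a saturated carbon would be a poor migrating group. It argued that C6 had no orbital available to bridge two centres cheaply. The forecaster judged that the product would lose much of the stabilization of the conjugated reactant. It concluded that the step should be strongly uphill. The transition state should then resemble the product and should stand late on the path. The forecaster expected C6-C2 to be largely broken there and C6-N1 to be well advanced. It reasoned that alkyl migration across a conjugated chain should be intrinsically costly, and it expected a barrier above typical pericyclic values.

Now we turn to the calculation. Barriers are counted from the minimum at the reactant end of the path; unless something else is named they are given in electronic energy, in the gas phase, at ωB97M-V/def2-TZVP//B3LYP-D3(BJ)/def2-SVP. The path runs in one stage. We take the two ends of the path to begin with, and the calculation has a reaction energy of 37.6 kcal/mol in electronic energy between the minima at the two ends of the path at ωB97M-V/def2-TZVP//B3LYP-D3(BJ)/def2-SVP in the gas phase. The climb to the transition state comes out as a barrier of 97.3 kcal/mol in electronic energy above the minimum at the reactant end of the path at ωB97M-V/def2-TZVP//B3LYP-D3(BJ)/def2-SVP in the gas phase. The blind forecast of 62.0 kcal/mol for the barrier in electronic energy above the minimum at the reactant end of the path at ωB97M-V/def2-TZVP//B3LYP-D3(BJ)/def2-SVP in the gas phase came out 35.3 kcal/mol too low.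

We go to the bonds at C6. For the bond that breaks, the optimised reactant has C6-C2 at 1.52 Å at the reactant end of the path. The transition state has C6-C2 at 2.52 Å at the transition state. The forecast of 2.15 Å for C6-C2 came out 0.37 Å too short. For the new bond, the target is C6-N1 at 1.46 Å at the product end of the path. At the transition state the calculation places C6-N1 at 2.18 Å at the transition state. The forecast of 1.95 Å for C6-N1 came out 0.23 Å too short.

We leave the lengths and look at the electrons. Bond orders are Wiberg bond orders in the IAO basis and charges are IAO charges, at B3LYP-D3(BJ)/def2-SVP. We take the charges atom by atom, and the calculation places 0.28 e on C2 at the reactant end of the path and 0.01 e on C2 at the transition state. The migrating carbon has -0.27 e on C6 at the reactant end of the path and -0.19 e on C6 at the transition state. The receiving nitrogen has -0.57 e on N1 at the reactant end of the path and -0.52 e on N1 at the transition state.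

The transition state shows C6-N1 with a bond order of 0.43 and C6-C2 with a bond order of 0.35. Along the chain we find C2-N8 with a bond order of 1.54, C4-N1 with a bond order of 1.36 and C4-N8 with a bond order of 1.30. C6-N1 has covered 43% of the way to its product bond order, and C6-C2 has covered 65% of the way to its product bond order. The two forming and breaking bonds have made 54% of their change in bond order on average, with a synchronicity of 0.80 at the transition state. On the position of this saddle point along the path: the blind forecast that the transition state would be late does not hold: this is a central transition state.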